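On the reacting atoms of the diazo ketone `C[Si](C)(C)CC[CH2:3][C:4](=O)[CH:7]=[N+:9]=[N-:6]`, C4 is the carbonyl carbon, C7 carries one hydrogen and the diazo group, and C3 is the methylene carbon of the chain joined to C4. Two further methylene carbons separate C3 from the trimethylsilyl group. N9 bears the formal positive charge and the terminal N6 the formal negative charge. The products as drawn are the ketene `C[Si](C)(C)CC[CH2:3][CH:7]=[C:4]=O` and the nitrogen molecule `[N:9]#[N:6]`. The step drawn here, read from left to right, is a Wolff rearrangement. C3-C4 breaks and C3-C7 forms, and the chain carbon C3 passes from C4 to C7. C7-N9 breaks, which releases N9 and N6 as an uncharged molecule. C4-C7, a single bond in the reactant, rises to a double bond. N9-N6 is drawn double in the reactant and triple in the product. In the ketene, C4 carries two double bonds, one to oxygen and one to C7, and C7 bears its hydrogen and C3. The zero of every barrier is the reactant at its lowest located minimum; the geometries are those optimised in the gas phase, and a solvent model enters by single-point energies on them; one level serves throughout, B3LYP-D3(BJ)/def2-SVP, and the energies are electronic. This step's barrier stands at 42.9 kcal/mol in a conductor-like polarizable continuum model of acetonitrile and at 43.6 kcal/mol in the SMD (solvation model based on density) continuum model of acetonitrile; that makes a shift of +0.7 kcal/mol. Among the steps counted for the class, 110 in all, eight of ten shifts lie from +0.3 kcal/mol to +0.8 kcal/mol, around a median of +0.6 kcal/mol; this step belongs to those counted and lies within that span. When a further step of the class is taken up, add 0.6 kcal/mol to the value in the conductor-like model of acetonitrile, and the result estimates that step's barrier in the SMD model of acetonitrile, in most cases within 0.3 kcal/mol, the span's greatest distance from the median; the margin is on the shift alone, not on how true either model is. With this step's own numbers the rule reads 42.9 kcal/mol plus 0.6 kcal/mol, or 43.5 kcal/mol; the barrier computed in the SMD model of acetonitrile is 43.6 kcal/mol, so that 0.1 kcal/mol lies between the two, inside the margin; without the 0.6 kcal/mol of the rule the gap is 0.7 kcal/mol.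

How often such an estimate holds was counted on some computed cases of the class; for further cases it may hold less often.

On the same geometries the more reliable ωB97M-V/def2-TZVP puts this step's gas-phase barrier 10.0 kcal/mol lower than B3LYP-D3(BJ)/def2-SVP does.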